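Take the two molecules as you see them drawn, and start with what sits on the atoms that react: `C/[N:5]=[N+:4](\C)[N-:6]C(=O)C(F)(F)F.COC[CH:9]=[CH2:7]>>COC[C@H:9]1[N:6](C(=O)C(F)(F)F)[N:4](C)[N:5](C)[CH2:7]1`. The step drawn here, read from left to right, is a 1,3-dipolar cycloaddition of an azimine to an alkene.

What do you find along the nitrogen chain? N4 stands in the middle, carries a methyl group and the formal positive charge, and has a double bond to N5, which bears a methyl group of its own. On its other side, N4 has a single bond to N6, the atom with the formal negative charge, and N6 carries the trifluoroacetyl group through its carbonyl carbon. And the alkene? Its double bond joins C9, which bears the methoxymethyl group and one hydrogen, to C7, a methylene end with two hydrogens. Which atoms meet? You can read that off the labels in the product: N5 meets C7, and N6 meets C9. Two bonds form, then: N5-C7 and N6-C9, one at each end of the nitrogen chain. N5-N4 drops to a single bond, and C7-C9 drops to a single bond. What is new in the product? A ring of three nitrogens and two carbons, closed by those two new bonds. The formal charges on N4 and N6 are gone, C7 is now a ring methylene, and C9 is now a stereocentre.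

In this class two molecules meet at the saddle point; its barriers here are measured from the separated molecules, at B3LYP-D3(BJ)/def2-SVP, gas phase, on that level's own geometries and harmonic frequencies. No vibration is ever at rest; what all of them keep at absolute zero is the zero-point energy, and its change enters the barrier. In electronic energy the barrier is 2.7 kcal/mol, with zero-point energy 4.6 kcal/mol: this step's correction comes to +1.9 kcal/mol. The class is counted over 198 steps: their median correction is +1.6 kcal/mol, and four in five of them fall between +1.2 kcal/mol and +2.0 kcal/mol; the step told here lies inside that range. For a further step of the class: its electronic barrier plus 1.6 kcal/mol, margin 0.4 kcal/mol: enough in at least four of five counted steps. Applied here the rule yields 4.3 kcal/mol, the calculation 4.6 kcal/mol; that leaves 0.3 kcal/mol, which is inside the margin. This step's electronic barrier is better taken from ωB97M-V/def2-TZVP, which on the same geometries gives 10.4 kcal/mol.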